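`C[N+:8](=[CH2:2])[N-:3]C(=O)C(F)(F)F.CO/[CH:6]=[CH:5]/C>>CO[C@H:6]1[CH2:2][N:8](C)[N:3](C(=O)C(F)(F)F)[C@@H:5]1C`

`C[N+:8](=[CH2:2])[N-:3]C(=O)C(F)(F)F.C/[CH:5]=[CH:6]/CO>>C[N:8]1[CH2:2][C@H:6](CO)[C@@H:5](C)[N:3]1C(=O)C(F)(F)F`

The two reactions drawn here belong to one class: read from left to right, each is a 1,3-dipolar cycloaddition of an azomethine imine to an alkene.

The single change between the two structures lies on C6 of the alkene: the methoxy member carries a methoxy group there, its oxygen bonded directly to C6, and the hydroxymethyl member carries a hydroxymethyl group, whose methylene carbon is bonded to C6 and bears the hydroxyl group. The varied group therefore sits on an atom that gains a new bond. The other alkene carbon, C5, bears a methyl group in both members, and the alkene is drawn trans in both.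

The azomethine imine is the same molecule in each case. Its methylene carbon C2 is double-bonded to N8, which carries a methyl group and a formal positive charge; N8 is bonded to N3, which carries a trifluoroacetyl group and a formal negative charge. In both reactions two bonds form, C2-C6 and N3-C5, and no bond breaks outright. C2-N8 drops to a single bond, and C6-C5 drops to a single bond.

Each product contains a saturated five-membered ring of three carbons and two adjacent nitrogens. In that ring, C2 stands between N8 and C6, both nitrogens are formally neutral, and N8, N3 and C5 retain their substituents. C6 bears the methoxy group in the product of the methoxy member and the hydroxymethyl group in the product of the hydroxymethyl member.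

Both members' barriers are counted from the separated molecules; no lower barrier is named where the two lie within 1.0 kcal/mol; no structure is optimised anew for either level: the geometries are those of B3LYP-D3(BJ)/def2-SVP; electronic energy and the gas phase apply to every barrier here. The members are compared by their endo transition states, and the exo ones are left out. Endo and exo go by the alkene's methyl group here, and not by the group that is varied.

The methoxy member comes to a barrier of 9.9 kcal/mol at B3LYP-D3(BJ)/def2-SVP, the hydroxymethyl member to one of 5.7 kcal/mol: the hydroxymethyl member has the lower barrier, by 4.2 kcal/mol.

For the methoxy member the barrier at ωB97M-V/def2-TZVP is 17.3 kcal/mol, for the hydroxymethyl member it is 12.2 kcal/mol, a gap of 5.1 kcal/mol with the hydroxymethyl member as the lower.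

Between B3LYP-D3(BJ)/def2-SVP and ωB97M-V/def2-TZVP the two barriers move by +7.4 kcal/mol (the methoxy member) and +6.5 kcal/mol (the hydroxymethyl member); the gap, the hydroxymethyl member's barrier less the methoxy member's, goes from -4.2 kcal/mol to -5.1 kcal/mol: a move of 0.9 kcal/mol.

With 105 pairs of 134 reactions of this class counted, 5.4 kcal/mol is the median size of a barrier's move and 0.4 kcal/mol that of a gap's; eight of ten gaps move by 0.9 kcal/mol or less; 79 of the pairs have a gap that is called at B3LYP-D3(BJ)/def2-SVP: at ωB97M-V/def2-TZVP the order is kept in 70 of these, turned round in 1 and too close to call in 8; this pair is among those counted.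

Turning to a further pair of the class, the gap at B3LYP-D3(BJ)/def2-SVP stands for the gap at ωB97M-V/def2-TZVP, give or take 0.9 kcal/mol in eight cases of ten; a barrier by itself moves by 5.4 kcal/mol in the median, at least twice as far as a gap (0.4 kcal/mol); none of these numbers says how accurate either level is.

This pair's own move of the gap, 0.9 kcal/mol, lies within the 0.9 kcal/mol that covers eight cases of ten; the pair's order holds: the hydroxymethyl member has the lower barrier at B3LYP-D3(BJ)/def2-SVP and at ωB97M-V/def2-TZVP.

How often such an estimate holds was counted on some computed cases of the class; for further cases it may hold less often.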